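The bonds at stake in `FC(F)[C:2]#[CH:7].C[B:4](C)[Cl:8]>>C[B:4](C)/[CH:7]=[C:2](/C(F)F)[Cl:8]` are C7-B4 and C2-Cl8, which form, and B4-Cl8, which breaks. As drawn, from left to right, this step is a haloboration of an alkyne, boron and the halogen adding to one side over four centres.

What do the structures show around these bonds? C7 is the terminal alkyne carbon, bearing its hydrogen, and it ends up bonded to boron. C2 carries the difluoromethyl group and ends up bonded to the chlorine. B4 keeps its two methyl groups. C7-C2 is drawn as a triple bond on the left and as a double bond on the right.

At which level was the geometry found? The saddle point of this step and the minima on both sides were optimised at B3LYP-D3(BJ)/def2-SVP, in the gas phase. Every other level named here is a single point on those geometries.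

How high is the barrier, and how far does the number differ from level to level? The setting, unless another is named: electronic energy, B3LYP-D3(BJ)/def2-SVP, the gas phase, with a barrier measured from the separated molecules. In the calculation, on the geometries optimised at B3LYP-D3(BJ)/def2-SVP, the saddle point's and those of the minima on both sides, the barrier in electronic energy above the separated molecules in the gas phase comes to 16.2 kcal/mol at B3LYP-D3(BJ)/def2-SVP, 22.1 kcal/mol at B3LYP/6-31G(d), 22.7 kcal/mol at B3LYP/def2-SVP, 21.5 kcal/mol at M06-2X/def2-TZVP, 15.9 kcal/mol at PBE0-D3(BJ)/def2-TZVP and 19.7 kcal/mol at ωB97M-V/def2-TZVP.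

What energy separates the two sides of the step? The geometry's own level assigns the step a reaction energy of -19.4 kcal/mol in electronic energy between the separate, relaxed molecules of the two sides at B3LYP-D3(BJ)/def2-SVP in the gas phase. The single points give a reaction energy of -14.7 kcal/mol in electronic energy between the separate, relaxed molecules of the two sides at B3LYP/6-31G(d)//B3LYP-D3(BJ)/def2-SVP in the gas phase, then a reaction energy of -14.1 kcal/mol in electronic energy between the separate, relaxed molecules of the two sides at B3LYP/def2-SVP//B3LYP-D3(BJ)/def2-SVP in the gas phase. They continue with a reaction energy of -15.3 kcal/mol in electronic energy between the separate, relaxed molecules of the two sides at M06-2X/def2-TZVP//B3LYP-D3(BJ)/def2-SVP in the gas phase, then a reaction energy of -20.4 kcal/mol in electronic energy between the separate, relaxed molecules of the two sides at PBE0-D3(BJ)/def2-TZVP//B3LYP-D3(BJ)/def2-SVP in the gas phase, and close with a reaction energy of -16.0 kcal/mol in electronic energy between the separate, relaxed molecules of the two sides at ωB97M-V/def2-TZVP//B3LYP-D3(BJ)/def2-SVP in the gas phase.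

How large is each shift of the barrier against the geometry's own level? Taking the single points one at a time, with B3LYP-D3(BJ)/def2-SVP as the reference, B3LYP/6-31G(d)//B3LYP-D3(BJ)/def2-SVP gives a barrier, counted from the separated molecules, that is 5.9 kcal/mol higher, in electronic energy in the gas phase. For the second, with B3LYP-D3(BJ)/def2-SVP as the reference, B3LYP/def2-SVP//B3LYP-D3(BJ)/def2-SVP gives a barrier, counted from the separated molecules, that is 6.5 kcal/mol higher, in electronic energy in the gas phase. For the third, with B3LYP-D3(BJ)/def2-SVP as the reference, M06-2X/def2-TZVP//B3LYP-D3(BJ)/def2-SVP gives a barrier, counted from the separated molecules, that is 5.3 kcal/mol higher, in electronic energy in the gas phase. For the fourth, with B3LYP-D3(BJ)/def2-SVP as the reference, PBE0-D3(BJ)/def2-TZVP//B3LYP-D3(BJ)/def2-SVP moves the barrier, counted from the separated molecules, by no more than 0.3 kcal/mol, in electronic energy in the gas phase: the two values count as about the same. For the fifth, with B3LYP-D3(BJ)/def2-SVP as the reference, ωB97M-V/def2-TZVP//B3LYP-D3(BJ)/def2-SVP gives a barrier, counted from the separated molecules, that is 3.5 kcal/mol higher, in electronic energy in the gas phase.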